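Reading `[N-:3]=[N+:5]=[O:6].CC(C)OC(=O)[CH:8]=[CH2:1]>>CC(C)OC(=O)[C@H:8]1[O:6][N:5]=[N:3][CH2:1]1` off the drawing: the ester group sits on C8, alongside one hydrogen, and C1 next to it is a methylene end carrying two hydrogens. As drawn, from left to right, this step is a 1,3-dipolar cycloaddition of nitrous oxide to an alkene. Nitrous oxide, `[N-:3]=[N+:5]=[O:6]`, is a chain of three atoms: N3 at one end carries the formal negative charge, N5 in the middle carries the formal positive charge, and O6 at the other end is uncharged and has no substituent. The alkene, `[CH2:1]=[CH:8]C(=O)OC(C)C`, is the isopropyl ester of acrylic acid, with its carbon-carbon double bond between C8 and C1. Both ends of the chain get tied to the alkene: O6-C8 forms at the ester-bearing carbon, and N3-C1 forms at the methylene end. O6-N5 drops to a single bond, and C8-C1 drops to a single bond. The product, `CC(C)OC(=O)[C@@H:8]1[CH2:1][N:3]=[N:5][O:6]1`, has a new five-membered ring and no formal charges. C8 now bears O6, C1, the ester group and one hydrogen, and it is drawn as a stereocentre; C1 is now a ring methylene bonded to N3. Barriers from the separated molecules, in electronic energy, in the gas phase, on geometries optimised at B3LYP-D3(BJ)/def2-SVP. From B3LYP-D3(BJ)/def2-SVP to B3LYP-D3(BJ)/def2-TZVP this step's barrier goes from 22.8 kcal/mol to 26.0 kcal/mol: by +3.2 kcal/mol. The class's own record, 79 steps computed alike: a median move of +3.5 kcal/mol, eight of ten from +3.0 kcal/mol to +4.1 kcal/mol: this step lies inside that span. For a next step of this class computed alike, add the class's median to its barrier at B3LYP-D3(BJ)/def2-SVP and allow 0.6 kcal/mol either way for the barrier at B3LYP-D3(BJ)/def2-TZVP: eight of ten or more of the counted steps lay inside. This step's own barriers, 22.8 kcal/mol at B3LYP-D3(BJ)/def2-SVP and 26.0 kcal/mol at B3LYP-D3(BJ)/def2-TZVP, differ by 3.2 kcal/mol; with the median added the sum reads 26.3 kcal/mol and misses by 0.3 kcal/mol: within the allowance. This step is itself among the 79 steps counted.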